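What can be read off the drawing before any number is asked for? Drawn out, the methylthio member runs `C/[N+:7]([CH2-:4])=[CH:9]/c1ccc(F)cc1.CS[C:6]#[CH:1]>>CS[C:6]1=[CH:1][C@@H:9](c2ccc(F)cc2)[N:7](C)[CH2:4]1`. The azomethine ylide `[CH2-:4]/[N+:7](C)=[CH:9]\c1ccc(F)cc1` has a methylene end, C4, bound to N7, and N7 also carries a methyl group and is joined to C9, the carbon with the fluorophenyl ring. The alkyne `[CH:1]#[C:6]SC` has a hydrogen on C1 and the methylthio group on C6. In the chloro member the ylide is unchanged and the alkyne is `[CH:1]#[C:6]Cl`, with a chlorine on C6. The group that varies therefore sits directly on an atom that gains a bond. C4-C6 forms and C9-C1 forms. The product `CSC1=C[C@@H](c2ccc(F)cc2)N(C)C1` holds a ring of five atoms.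

What should one group on C6 do to the barrier? The forecaster reasoned that the ylide would attack as a nucleophilic partner, and that a more electron-poor alkyne would meet it with a smaller barrier. It reasoned that chlorine would withdraw electron density from the triple bond. It expected the methylthio group to donate into the triple bond and to work against the attack. The forecaster thought that the polarizability of sulfur would only partly offset this. The forecaster concluded that the withdrawal by chlorine should outweigh the donation by sulfur. It expected the chloro member to have the lower barrier, by a gap it was willing to name.

Energies are given in electronic energy at ωB97M-V/def2-TZVP//B3LYP-D3(BJ)/def2-SVP in the gas phase, unless something else is named, and a barrier is counted from the separated molecules. The blind forecast that the chloro member would have the lower barrier does not hold: the barrier in electronic energy above the separated molecules at ωB97M-V/def2-TZVP//B3LYP-D3(BJ)/def2-SVP in the gas phase for the methylthio member, -1.6 kcal/mol, is lower than that for the chloro member, 1.2 kcal/mol. On the size of the gap, the blind forecast of 2.0 kcal/mol for the gap by which the chloro member would lie below the other, both barriers taken in electronic energy above the separated molecules at ωB97M-V/def2-TZVP//B3LYP-D3(BJ)/def2-SVP in the gas phase, came out 4.8 kcal/mol too large. From one member to the other, the barrier in electronic energy above the separated molecules at ωB97M-V/def2-TZVP//B3LYP-D3(BJ)/def2-SVP in the gas phase of the methylthio member lies 2.8 kcal/mol below that of the chloro member.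

Two barriers alone leave open how the two transition states are built. The group sits on C6, and the bond to ask about next is C4-C6. How long is it in each member? C4-C6 at the transition state of the chloro member, 2.43 Å, is shorter than that bond at the transition state of the methylthio member, 2.49 Å. C1, the carbon that carries only hydrogen, belongs to the other forming bond. What of that distance? C9-C1 at the transition state of the chloro member, 2.63 Å, is longer than that bond at the transition state of the methylthio member, 2.44 Å.

Do the bond orders say which bond has come further? Bond orders are Wiberg bond orders in the IAO basis, at B3LYP-D3(BJ)/def2-SVP. C4-C6 and C9-C1 are about equally far along at the transition state of the chloro member, and C9-C1 and C4-C6 are about equally far along at the transition state of the methylthio member. What share of their change have the two forming bonds made by then? The mean share of their change in bond order that the two forming bonds have made at the transition state of the chloro member, 18%, and that at the transition state of the methylthio member, 19%, are about the same. As for the place of the saddle point along the path, the transition state is early in both members. How evenly do the two bonds change? The synchronicity at the transition state of the chloro member, 0.87, is smaller than that at the transition state of the methylthio member, 0.96.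

Is there a second energy to set beside the first pair of barriers? The barrier in electronic energy above the separated molecules at B3LYP-D3(BJ)/def2-SVP in the gas phase for the methylthio member, -3.5 kcal/mol, is lower than that for the chloro member, -0.7 kcal/mol. And where does the step end? The reaction energy in electronic energy between the separate, relaxed molecules of the two sides at ωB97M-V/def2-TZVP//B3LYP-D3(BJ)/def2-SVP in the gas phase for the methylthio member, -88.6 kcal/mol, is higher than that for the chloro member, -93.7 kcal/mol.

Does the C9-C1 distance at the transition state go along with the barrier?

In this pair the lower barrier in electronic energy above the separated molecules at ωB97M-V/def2-TZVP//B3LYP-D3(BJ)/def2-SVP in the gas phase goes with the shorter C9-C1 distance at the transition state.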